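`COC(=O)[c:9]1[n:1][n:4][n:3](-c2ccc(Cl)cc2)[n:2]1`

C9-N1 and N3-N4 are the two bonds that have to break in `COC(=O)[c:9]1[n:1][n:4][n:3](-c2ccc(Cl)cc2)[n:2]1>>COC(=O)[C:9]#[N+:2][N-:3]c1ccc(Cl)cc1.[N:1]#[N:4]`. The step drawn here, read from left to right, is a loss of dinitrogen from a 2-substituted tetrazole to a nitrile imine.

The reactant is a five-membered ring of one carbon and four nitrogens, and walking round from the carbon the sequence is C9, N1, N4, N3, N2, then back to C9. C9 carries a methyl ester group, attached through its carbonyl carbon. N3 carries a para-chlorophenyl group, attached through a carbon of the benzene ring, with the chlorine on the carbon opposite that attachment point. N1, N2 and N4 carry no substituent, and the reactant has no formal charges.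

Breaking C9-N1 and N3-N4 cuts the ring in two places and takes out the N1 and N4 pair, which leaves as `[N:1]#[N:4]`, with a triple bond drawn between N4 and N1. The other fragment is the open chain `COC(=O)[C:9]#[N+:2][N-:3]c1ccc(Cl)cc1`. C9-N2 is drawn as a triple bond in it, N2 bears a formal positive charge and N3 a formal negative charge, and the two charges cancel over the chain. C9 ends with two neighbours, the ester carbon and N2. N3 also ends with two, N2 and the carbon of the benzene ring. No bond is drawn between atoms that start apart: C9-N2 and N4-N1 are both bonds of the reactant ring, and their drawn order is what changes.

The structures are the gas-phase ones throughout, and a solvent model is laid on them in single-point calculations; barriers are heights above the reactant at its lowest located minimum; all barriers rest on electronic energies from B3LYP-D3(BJ)/def2-SVP.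

This step's barrier is 35.2 kcal/mol in the gas phase and 38.3 kcal/mol in a conductor-like polarizable continuum model of acetonitrile; that makes a shift of +3.1 kcal/mol.

Among the steps counted for the class, 274 in all, the median of the shifts is +3.0 kcal/mol, and +1.0 kcal/mol to +3.6 kcal/mol is the span of eight in ten; this step, itself counted, lies within that span.

For a further step that belongs to this class, add 3.0 kcal/mol to the value in the gas phase, and the result estimates that step's barrier in the conductor-like model of acetonitrile, the margin being 2.0 kcal/mol (so far does the span reach from its median); the margin speaks of the shift alone and leaves open whether the continuum model is right; the margin of this class is larger than half of its median shift (2.0 kcal/mol against 3.0 kcal/mol): in eight of ten counted steps the barrier shifts the same way, by +1.0 kcal/mol at one end and +3.6 kcal/mol at the other.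

For the step at hand, 35.2 kcal/mol plus 3.0 kcal/mol gives 38.2 kcal/mol, and the calculation in the conductor-like model of acetonitrile has 38.3 kcal/mol; the gap, 0.1 kcal/mol, lies inside the margin; had nothing been added, 3.1 kcal/mol would lie between the two.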